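The question is which bonds must be made and broken in the step `Fc1ccccc1[C@:7]12O[C@H:8]([CH:4]=[CH:9]1)[C:2](C(F)(F)F)=[C:1]2C(F)(F)F>>Fc1ccccc1-[c:7]1o[cH:8][c:2](C(F)(F)F)[c:1]1C(F)(F)F.[CH:9]#[CH:4]`, what each molecule on its two sides is, and what stands at the reacting atoms.

As drawn, from left to right, this step is a retro-Diels-Alder loss of an alkyne from a 7-oxanorbornadiene to a furan.

Two bonds have to break, C7-C9 and C8-C4, and no bond has to form between atoms that are unbonded in the reactant. Among the bonds present on both sides, C7-C1 rises to a double bond, C2-C8 rises to a double bond, and C1-C2 drops to a single bond. C4-C9 is a double bond in the reactant and a triple bond in the product.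

The reactant `Fc1ccccc1[C@@:7]12[CH:9]=[CH:4][C@@H:8](O1)[C:2](C(F)(F)F)=[C:1]2C(F)(F)F` is bicyclic: a six-membered carbon ring of C7, C1, C2, C8, C4 and C9, with one oxygen atom bridging C7 and C8. One product, `Fc1ccccc1-[c:7]1o[cH:8][c:2](C(F)(F)F)[c:1]1C(F)(F)F`, is a furan, a five-membered ring of that oxygen with C7, C1, C2 and C8. The other product, `[CH:9]#[CH:4]`, is the alkyne made of C4 and C9, with one hydrogen on each carbon.

C7 carries a fluorophenyl group, with the fluorine on the ring carbon next to the point of attachment, and C8 carries one hydrogen. C1 and C2 each carry a trifluoromethyl group.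

The comparison is of electronic energies in the gas phase; the two levels differ in how the energy is computed, not in the structures: the geometries are those of B3LYP-D3(BJ)/def2-SVP; a reaction energy is the difference between the separate, relaxed molecules of the two sides.

This step's reaction energy is 13.4 kcal/mol at B3LYP-D3(BJ)/def2-SVP and 7.9 kcal/mol at B3LYP-D3(BJ)/def2-TZVP; that is a shift of -5.5 kcal/mol.

In this class, with 242 steps counted, the median shift is -4.5 kcal/mol and eight of ten fall between -6.1 kcal/mol and -3.8 kcal/mol; this step, one of those counted, lies inside that span.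

For a further step in this class, the reaction energy at B3LYP-D3(BJ)/def2-TZVP is estimated as the one at B3LYP-D3(BJ)/def2-SVP less 4.5 kcal/mol; 1.6 kcal/mol is the margin, as far as that span reaches from the median; what the margin covers is the shift's spread among the counted steps, not the error of either level.

For this step the rule yields 13.4 kcal/mol less 4.5 kcal/mol, that is 8.9 kcal/mol, against 7.9 kcal/mol at B3LYP-D3(BJ)/def2-TZVP; the difference, 1.0 kcal/mol, is inside the margin.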